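The forecaster had the drawn structures and the list of changing bonds before it, and no number from any calculation. The reaction as drawn is `C1[C@@H]([N:9](CC(=O)N/N=C(\C)c2c(O)ccc(c2)Br)CCC[CH2:2][Br:4])[C@@H]1c1cc(F)c(F)cc1>>C([N+:9]1([C@H]2[C@H](c3ccc(c(F)c3)F)C2)CCC[CH2:2]1)C(N/N=C(\C)c1cc(ccc1O)Br)=O.[Br-:4]`. What happens here is a ring closure in which an amine displaces bromide from its own chain. In the reactant N9 bears a chain of four carbons whose terminal carbon C2 holds Br4. N9-C2 forms and C2-Br4 breaks. The product holds a five-membered ring with a formal positive charge on its nitrogen, and bromide stands apart.

The forecaster reasoned that a neutral molecule would become an ion pair here. It reasoned that this charge separation should govern the profile. It expected a strongly polar transition state with the carbon-bromine bond well stretched and the new nitrogen-carbon bond fairly short. The forecaster thought that the tether would allow the closure even if the rear approach could not be perfectly linear. The forecaster judged the nitrogen somewhat less nucleophilic than a simple amine because of its acylmethyl and cyclopropyl groups. These effects should raise the barrier modestly. The forecaster thought that the flexible chain would let the hydrazide hydrogen and perhaps the phenol hydrogen reach the departing bromide. Attraction within a contact ion pair should help as well. Tethering and these contacts to the bromide were thought to lower the barrier. The forecaster concluded with one value for the barrier and one length for each changing bond.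

The scale is gas-phase electronic energy, from the starting minimum. The neural network potential OrbMol v2 yielded the structures and energies. The ring closure faces a 28.6 kcal/mol barrier. As to the height, the blind guess of 23.0 kcal/mol for the barrier lies 5.6 kcal/mol under the calculated value. Next comes a reaction energy of -5.0 kcal/mol from the first minimum to the last, the products staying together as an ion pair. A single starting conformer stands behind the barrier.

The geometry of the two changing bonds remains. Wiberg bond orders were computed with GFN2-xTB. The bond to bromine carries a bond order of 0.52 for C2-Br4 at the saddle point. Its lengths are C2-Br4 measuring 1.95 Å in the path's first minimum against C2-Br4 measuring 2.53 Å at the saddle. The forecast of 2.55 Å for C2-Br4 is 0.02 Å longer than the calculated value. The ring bond appears as N9-C2 measuring 1.51 Å at the path's end. Between the same two atoms the calculation records a bond order of 0.36 for N9-C2 at the saddle, with N9-C2 measuring 1.96 Å in the transition structure. The guess of 2.05 Å for N9-C2 is 0.09 Å longer than the calculated value. The potential was trained to match ωB97M-V in def2-TZVPD.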